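In `C[c:11]1[n:10][n:1][c:6](C)[n:8][n:4]1`, C11 and C6 each carry a methyl group and stand across the six-membered ring from each other, with two nitrogen atoms on either side. The other partner, `[C-:2]#[N+:5]c1cccnc1`, ends in C2, which is bonded to N5, and N5 carries the pyridine ring. The step as drawn is `c1cncc([N+:5]#[C-:2])c1.C[c:11]1[n:10][n:1][c:6](C)[n:8][n:4]1>>C[C@@:11]12/[C:2](=[N:5]\c3cccnc3)[C@@:6](C)([N:1]=[N:10]1)[N:8]=[N:4]2`.

The step drawn here, read from left to right, is a [4+1] cycloaddition of an isocyanide to a 1,2,4,5-tetrazine.

C2-C11 and C2-C6 form, both at the one carbon C2. N1-N10 and N4-N8 each rise to a double bond, while C11-N4, C11-N10, C6-N1 and N8-C6 each drop to a single bond, and C2-N5 drops from a triple to a double bond. The product is a bicyclic system of two five-membered rings that share three carbon atoms.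

The forecaster reasoned that the ring carbons were electron-poor and that the nucleophilic lobe of C2 should engage them readily. It thought the two methyl groups should make the attack somewhat slower. The pyridine ring should sharpen the electrophilic character of C2 and should matter little otherwise. For the overall balance, the forecaster reasoned that a divalent carbon becoming a tetravalent imine carbon should release energy, and that two new carbon-carbon sigma bonds should add to it. It expected the loss of the ring and the cost of the bicyclic system to stand against that. The forecaster concluded that the reaction should still be clearly exothermic.

What follows is electronic energy at ωB97M-V/def2-TZVP on geometries from B3LYP-D3(BJ)/def2-SVP in the gas phase wherever nothing else is named, with each barrier counted from the separated molecules. For this step the calculation finds an 18.2 kcal/mol barrier in electronic energy above the separated molecules at ωB97M-V/def2-TZVP//B3LYP-D3(BJ)/def2-SVP in the gas phase. As to the height of the saddle point, the blind forecast of 21.0 kcal/mol for the barrier in electronic energy above the separated molecules at ωB97M-V/def2-TZVP//B3LYP-D3(BJ)/def2-SVP in the gas phase came out 2.8 kcal/mol too high.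

A second starting point is the complex that the two partners form at the reactant end of the path. The same saddle point carries a 23.9 kcal/mol barrier in electronic energy above the complex of the two partners at ωB97M-V/def2-TZVP//B3LYP-D3(BJ)/def2-SVP in the gas phase. Counted from the complex of the two partners the barrier in electronic energy at B3LYP-D3(BJ)/def2-SVP in the gas phase is 8.4 kcal/mol higher than counted from the separated molecules. The depth of the complex is no sharp number here: in a double-zeta basis close partners borrow each other's basis functions, and that lowers both the complex and the transition state by a few kcal/mol against the separated molecules.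

The next question concerns the method, with the geometries left as they stand. Across the methods, the barrier in electronic energy above the separated molecules in the gas phase, always with the saddle point and the minima on both sides as optimised at B3LYP-D3(BJ)/def2-SVP, comes to 14.0 kcal/mol at B3LYP-D3(BJ)/def2-SVP, 16.3 kcal/mol at M06-2X/6-311+G(d,p), 18.2 kcal/mol at M06-2X/def2-TZVP, 19.1 kcal/mol at ωB97X-D/def2-TZVP and 18.2 kcal/mol at ωB97M-V/def2-TZVP. The shifts can be read one by one. In electronic energy in the gas phase, the change from B3LYP-D3(BJ)/def2-SVP to M06-2X/6-311+G(d,p)//B3LYP-D3(BJ)/def2-SVP raises the barrier, counted from the separated molecules, by 2.3 kcal/mol. In the same way, in electronic energy in the gas phase, the change from B3LYP-D3(BJ)/def2-SVP to M06-2X/def2-TZVP//B3LYP-D3(BJ)/def2-SVP raises the barrier, counted from the separated molecules, by 4.2 kcal/mol. Likewise, in electronic energy in the gas phase, the change from B3LYP-D3(BJ)/def2-SVP to ωB97X-D/def2-TZVP//B3LYP-D3(BJ)/def2-SVP raises the barrier, counted from the separated molecules, by 5.1 kcal/mol.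

Continuum solvent comes last. Going from the gas phase to a conductor-like polarizable continuum model of acetonitrile at B3LYP-D3(BJ)/def2-SVP, in electronic energy, moves the barrier, counted from the separated molecules, by 0.1 kcal/mol, which counts as about the same. Going from the gas phase to the SMD (solvation model based on density) continuum model of acetonitrile at B3LYP-D3(BJ)/def2-SVP, in electronic energy, raises the barrier, counted from the separated molecules, by 1.5 kcal/mol. The other solvent is treated with the same two models. Going from the gas phase to a conductor-like polarizable continuum model of toluene at B3LYP-D3(BJ)/def2-SVP, in electronic energy, moves the barrier, counted from the separated molecules, by 0.1 kcal/mol, which counts as about the same. Going from the gas phase to the SMD (solvation model based on density) continuum model of toluene at B3LYP-D3(BJ)/def2-SVP, in electronic energy, raises the barrier, counted from the separated molecules, by 2.3 kcal/mol.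

What remains is where the step leads. The path ends with a -3.8 kcal/mol reaction energy in electronic energy between the minima at the two ends of the path at ωB97M-V/def2-TZVP//B3LYP-D3(BJ)/def2-SVP in the gas phase. The geometries' own method gives a 0.2 kcal/mol reaction energy in electronic energy between the minima at the two ends of the path at B3LYP-D3(BJ)/def2-SVP in the gas phase. The separate molecules give a -9.5 kcal/mol reaction energy in electronic energy between the separate, relaxed molecules of the two sides at ωB97M-V/def2-TZVP//B3LYP-D3(BJ)/def2-SVP in the gas phase. The blind forecast of -24.0 kcal/mol for the reaction energy in electronic energy between the separate, relaxed molecules of the two sides at ωB97M-V/def2-TZVP//B3LYP-D3(BJ)/def2-SVP in the gas phase came out 14.5 kcal/mol too low.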